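`C[C@@H](C1OCCO1)[c:2]1[n:1][s:9][c:8](=O)[o:6]1>>C[C@@H](C1OCCO1)[C:2]#[N+:1][S-:9].O=[C:8]=[O:6]`

`COC(OC)[C@H](C)[c:2]1[n:1][s:9][c:8](=O)[o:6]1>>COC(OC)[C@H](C)[C:2]#[N+:1][S-:9].O=[C:8]=[O:6]`

As drawn, from left to right, either reaction is a loss of carbon dioxide from a 1,3,4-oxathiazol-2-one to a nitrile sulfide.

The single change between the two structures lies in one group of the side chain: the 1,3-dioxolan-2-yl member carries a carbon whose two oxygens are tied by a two-carbon bridge into a five-membered ring, and the dimethoxymethyl member carries a carbon whose two oxygens each end in a methyl group, with no ring. Each reactant is built on a five-membered heterocycle holding one sulfur, one nitrogen, one ring oxygen and two carbons. The ring runs C2, N1, S9, C8, O6 and back to C2, and C8 bears an exocyclic carbonyl oxygen. C2 bears the side chain, a stereogenic carbon with a methyl group, a hydrogen and the changed group. That group stands on the carbon next to C2: it is further off from the reacting atoms and outside the ring. In both reactions C2-O6 and S9-C8 break, and the ring opens into two molecules. One product is carbon dioxide, built from C8, O6 and the carbonyl oxygen. The other is a nitrile sulfide that keeps the side chain, with a triple bond C2-N1, a formal positive charge on N1 and a formal negative charge on S9.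

A gap is called only where it is larger than 1.0 kcal/mol; no structure is optimised anew for either level: the geometries are those of B3LYP-D3(BJ)/def2-SVP; the two barriers have the same kind of zero: the reactant at its lowest located minimum; electronic energy and the gas phase apply to every barrier here.

The 1,3-dioxolan-2-yl member's barrier stands at 32.0 kcal/mol and the dimethoxymethyl member's at 31.0 kcal/mol at B3LYP-D3(BJ)/def2-SVP; the gap, 1.0 kcal/mol, is too close to call.

At B3LYP-D3(BJ)/def2-TZVP one finds a barrier of 31.8 kcal/mol for the 1,3-dioxolan-2-yl member and of 30.3 kcal/mol for the dimethoxymethyl member: the two lie 1.5 kcal/mol apart, and the dimethoxymethyl member has the lower barrier.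

The 1,3-dioxolan-2-yl member's barrier moves by -0.2 kcal/mol from B3LYP-D3(BJ)/def2-SVP to B3LYP-D3(BJ)/def2-TZVP, the dimethoxymethyl member's by -0.7 kcal/mol: the gap (the dimethoxymethyl member's barrier less the 1,3-dioxolan-2-yl member's) goes from -1.0 kcal/mol to -1.5 kcal/mol and so moves by 0.5 kcal/mol.

With 189 pairs of 157 reactions of this class counted, the sizes of the moves have these medians: 0.6 kcal/mol for a barrier, 0.2 kcal/mol for a gap; for eight of ten gaps the move is 0.4 kcal/mol or less; taken over the 73 pairs whose gap is called at B3LYP-D3(BJ)/def2-SVP: the same order at B3LYP-D3(BJ)/def2-TZVP in 72, the other order in none, too close to call in 1; this pair is among those counted.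

Turning to a further pair of the class, what the gap is at B3LYP-D3(BJ)/def2-SVP serves as the estimate at B3LYP-D3(BJ)/def2-TZVP, and eight of ten stay within 0.4 kcal/mol of that; against a gap's 0.2 kcal/mol, a barrier's own median move is 0.6 kcal/mol: twice as much or more; these numbers are on the change of level alone, not on how true either level is.

Here the gap moves by 0.5 kcal/mol, which is beyond the allowance of 0.4 kcal/mol; and an order that cannot be called at B3LYP-D3(BJ)/def2-SVP is called at B3LYP-D3(BJ)/def2-TZVP: the lower barrier is the dimethoxymethyl member's.

How often such an estimate holds was counted on some computed cases of the class; for further cases it may hold less often.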